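The bonds that have to be made and broken stand in the labelled reaction `C1CC1[N+:4](=[CH2:8])[O-:7].FC(F)(F)[N:6]=[CH2:5]>>FC(F)(F)[N:6]1[CH2:8][N:4](C2CC2)[O:7][CH2:5]1`. The step drawn here, read from left to right, is a 1,3-dipolar cycloaddition of a nitrone to an imine. Two bonds form, C8-N6 and O7-C5, and the drawn structures show no bond that breaks.

The nitrone `C1CC1[N+:4](=[CH2:8])[O-:7]` holds a chain of three reacting atoms: C8 is a methylene carbon, double-bonded to N4, and N4 is single-bonded to O7. N4 carries the formal positive charge and O7 the formal negative charge. The third substituent on N4 is a cyclopropyl group, a ring of three carbons attached through one of its ring carbons. The imine `FC(F)(F)[N:6]=[CH2:5]` is neutral, and its reacting unit is the double bond N6-C5. C5 is a methylene carbon, and N6 carries the trifluoromethyl group, attached through that group's carbon, which bears three fluorines.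

The pairing of the ends is carbon to nitrogen and oxygen to carbon: C8 of the nitrone bonds to N6 of the imine, and O7 of the nitrone bonds to C5. C8-N4 drops to a single bond, and N6-C5 drops to a single bond. N4-O7 is drawn as a single bond on both sides of the arrow. The transition state of this step is endo, and there the reacting atoms form a ring of five atoms.

The product `FC(F)(F)[N:6]1[CH2:8][N:4](C2CC2)[O:7][CH2:5]1` is neutral and has a new ring of five members, made of two carbons, two nitrogens and one oxygen. In it C8 lies between N4 and N6, C5 lies between O7 and N6, N4 bears the cyclopropyl group and N6 bears the trifluoromethyl group.

Both barriers are electronic energies in the gas phase, counted from the complex of the two partners, on geometries from B3LYP-D3(BJ)/def2-SVP. Counted from the separated molecules this step's barrier at B3LYP-D3(BJ)/def2-SVP is 0.4 kcal/mol: the two first bind to a complex 11.3 kcal/mol below them, and it is from that complex that the climb to the saddle point starts; so the barriers here count from it. The depth of the complex is no sharp number here: in a double-zeta basis close partners borrow each other's basis functions, and that lowers both the complex and the transition state by a few kcal/mol against the separated molecules. Between B3LYP-D3(BJ)/def2-SVP and ωB97M-V/def2-TZVP this step's barrier moves by +0.7 kcal/mol: from 11.7 kcal/mol to 12.4 kcal/mol. Its class, 53 steps computed alike, has a median of +0.6 kcal/mol for that change, with eight of ten from -0.8 kcal/mol to +2.0 kcal/mol: this step lies inside that span. The barrier at B3LYP-D3(BJ)/def2-SVP with the class's median added came within 1.4 kcal/mol of the barrier at ωB97M-V/def2-TZVP in eight of ten or more of these steps: allow for as much on a next step of the class. This step's own sum, 12.3 kcal/mol, misses its barrier at ωB97M-V/def2-TZVP by 0.1 kcal/mol: within the allowance; with nothing added the two barriers lie 0.7 kcal/mol apart; this step is one of the 53 steps counted.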